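Which bonds have to change in this step, and what does its barrier tell me about the next step of its kind?

Two bonds have to be made in `C[CH:9]=[N+:6]=[N-:1].COC[C:5]#[N:4]>>COC[C:5]1=[N:4][N:1]=[N:6][C@H:9]1C`: C9-C5 and N1-N4. The step drawn here, read from left to right, is a 1,3-dipolar cycloaddition of a diazo compound to a nitrile.

Start with the diazo compound. Its chain of three atoms runs C9, N6, N1. C9 carries one hydrogen and a methyl group and is double-bonded to N6, which has a formal positive charge, and N1 at the end of the chain has a formal negative charge. In the nitrile, C5 is triple-bonded to N4, and N4 bears nothing else. C5 also carries a methylene group, and that methylene is joined to the oxygen of a methoxy group, which makes a methoxymethyl group on C5.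

Now the changes, as drawn. C9 is one end of the chain, and it meets C5 through the new bond C9-C5. N1 is the other end, and it meets N4 through the new bond N1-N4. C9-N6 drops to a single bond. C5-N4, a triple bond in the nitrile, stands as a double bond in the product. No bond is lost altogether.

The product, `COC[C:5]1=[N:4][N:1]=[N:6][C@H:9]1C`, holds a new ring of five atoms, closed by those two new bonds, with no formal charge left on N6 or N1. C9 is now a stereocentre bearing its hydrogen and its methyl group, and C5 bears the methoxymethyl group on the ring.

On geometries from B3LYP-D3(BJ)/def2-SVP throughout: electronic energies in the gas phase, with barriers from the separated molecules. 18.0 kcal/mol at B3LYP/def2-SVP, 11.6 kcal/mol at B3LYP-D3(BJ)/def2-SVP: this step's barrier moves by -6.4 kcal/mol between the two. Eight of ten of the 44 steps of its class computed alike show a move between -8.7 kcal/mol and -5.2 kcal/mol, with a median of -6.6 kcal/mol: this step lies inside that span. A next step of this class computed alike: its barrier at B3LYP/def2-SVP plus the class's median, give or take 2.1 kcal/mol, is what to expect at B3LYP-D3(BJ)/def2-SVP: it held in eight of ten or more of these steps. For this step too the sum came within the allowance: 11.4 kcal/mol, 0.2 kcal/mol from its barrier at B3LYP-D3(BJ)/def2-SVP; with nothing added the two barriers lie 6.4 kcal/mol apart; this step is itself among the 44 steps counted.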